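The bonds to be made in `CS(=O)(=O)[N:4]=[N+:8]=[N-:2].C[C:5](CO)=[CH2:3]>>CS(=O)(=O)[N:4]1[N:8]=[N:2][CH2:3][C@@:5]1(C)CO` are N4-C5 and N2-C3. N4 is the azide nitrogen that carries the methylsulfonyl group, and N2 is the terminal nitrogen of the azide. C5 is the alkene carbon that bears the methyl and hydroxymethyl groups, and C3 is its methylene end. As for what gives way, N4-N8 drops to a single bond, and C5-C3 drops to a single bond. Nothing leaves either molecule: every atom of both stands in the product, whose ring of five atoms runs through N4, N8, N2, C3 and C5.

As drawn, from left to right, this step is a 1,3-dipolar cycloaddition of an azide to an alkene.

What, then, is the barrier of this step? One saddle point lies on the path from the two molecules to the ring, yet a height needs a kind of energy, a zero, a level and a medium. Which of these are meant, and what number comes with that choice?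

Unless something else is named, an energy here is an electronic energy at ωB97M-V/def2-TZVP on geometries from B3LYP-D3(BJ)/def2-SVP in the gas phase and a barrier is counted from the separated molecules. Taken this way, the step has a barrier of 15.9 kcal/mol at ωB97M-V/def2-TZVP//B3LYP-D3(BJ)/def2-SVP in the gas phase, in electronic energy, above the separated molecules.

What happens to that number when the geometries stay and the level is changed?

On the geometries optimised at B3LYP-D3(BJ)/def2-SVP, the saddle point's and those of the minima on both sides, the barrier in electronic energy above the separated molecules in the gas phase comes to 5.8 kcal/mol at B3LYP-D3(BJ)/def2-SVP, 5.7 kcal/mol at B3LYP-D3(BJ)/6-31G(d), 13.3 kcal/mol at M06-2X/6-311+G(d,p), 13.9 kcal/mol at ωB97X-D/6-311+G(d,p) and 15.9 kcal/mol at ωB97M-V/def2-TZVP.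

How far does each of these lie from the value at the level that made the geometries? Three of the levels can be set against it, one at a time. Going from B3LYP-D3(BJ)/def2-SVP to B3LYP-D3(BJ)/6-31G(d)//B3LYP-D3(BJ)/def2-SVP, in electronic energy in the gas phase, moves the barrier, counted from the separated molecules, by 0.1 kcal/mol: the two values count as about the same. For the second comparison, going from B3LYP-D3(BJ)/def2-SVP to M06-2X/6-311+G(d,p)//B3LYP-D3(BJ)/def2-SVP, in electronic energy in the gas phase, raises the barrier, counted from the separated molecules, by 7.5 kcal/mol. In the third comparison, going from B3LYP-D3(BJ)/def2-SVP to ωB97X-D/6-311+G(d,p)//B3LYP-D3(BJ)/def2-SVP, in electronic energy in the gas phase, raises the barrier, counted from the separated molecules, by 8.1 kcal/mol.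

One question remains for the height: what becomes of it when a solvent surrounds the molecules? Four such media come into the calculation, two solvents with two models each. For the first solvent, the barrier, counted from the separated molecules, rises by 4.0 kcal/mol on the way from the gas phase into a conductor-like polarizable continuum model of acetonitrile, at B3LYP-D3(BJ)/def2-SVP, in electronic energy, and the barrier, counted from the separated molecules, rises by 2.3 kcal/mol on the way from the gas phase into the SMD (solvation model based on density) continuum model of acetonitrile, at B3LYP-D3(BJ)/def2-SVP, in electronic energy. With the second solvent, the barrier, counted from the separated molecules, rises by 2.3 kcal/mol on the way from the gas phase into a conductor-like polarizable continuum model of toluene, at B3LYP-D3(BJ)/def2-SVP, in electronic energy, and the barrier, counted from the separated molecules, moves by 0.7 kcal/mol on the way from the gas phase into the SMD (solvation model based on density) continuum model of toluene, at B3LYP-D3(BJ)/def2-SVP, in electronic energy: the two values count as about the same.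

Where does the step lead, once the ring has closed?

The path ends with a reaction energy of -24.6 kcal/mol at ωB97M-V/def2-TZVP//B3LYP-D3(BJ)/def2-SVP in the gas phase, in electronic energy, between the minima at the two ends of the path.

The same path shows a reaction energy of -20.6 kcal/mol at B3LYP-D3(BJ)/def2-SVP in the gas phase, in electronic energy, between the minima at the two ends of the path.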